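What bonds have to be made and broken in `F[C:8]([CH:7]=[CH2:2])=[CH2:1].CC1(C)CC(C)(C)[C:9]1=[S:5]>>CC1(C)CC(C)(C)[C:9]12[CH2:2][CH:7]=[C:8](F)[CH2:1][S:5]2`, and how high is the barrier?

Two bonds have to be made, C2-C9 and C1-S5, and C9-S5 drops to a single bond. The step drawn here, read from left to right, is a hetero-Diels-Alder reaction of a diene with a thiocarbonyl compound. The diene is a chain of four carbons, C1, C8, C7 and C2, with double bonds at C8-C1 and C2-C7; C1 and C2 are its two methylene ends, and C8 carries the fluorine. Its partner is a thioketone: C9 bears the doubly bonded sulfur S5 and belongs to a four-membered carbon ring. Both ring neighbours of C9 are quaternary carbons, each with two methyl groups, and the fourth ring member is a methylene carbon. In the step, C8-C1 and C2-C7 each drop to a single bond, and C7-C8 rises to a double bond. The product has a new six-membered ring of C9, C2, C7, C8, C1 and S5, which shares C9 with the four-membered ring: C9 now bears S5 and C2, C1 bears S5, and the fluorine stands on a ring double bond at C8.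

Barriers from the separated molecules, in electronic energy, in the gas phase, on geometries optimised at B3LYP-D3(BJ)/def2-SVP. From B3LYP-D3(BJ)/def2-SVP to B3LYP-D3(BJ)/def2-TZVP this step's barrier goes from 15.3 kcal/mol to 19.0 kcal/mol: by +3.7 kcal/mol. The median move among 148 steps of its class computed alike is +3.6 kcal/mol; eight of ten of those steps lie between +2.6 kcal/mol and +4.5 kcal/mol: this step lies inside that span. The class's median added to the barrier at B3LYP-D3(BJ)/def2-SVP estimates the barrier at B3LYP-D3(BJ)/def2-TZVP for a next step computed alike, 1.0 kcal/mol being the allowance: the sum lay that near in eight of ten or more of the steps counted. Taken as it is, this step's barrier at B3LYP-D3(BJ)/def2-SVP misses the one at B3LYP-D3(BJ)/def2-TZVP by 3.7 kcal/mol; the sum with the median is 18.9 kcal/mol, 0.1 kcal/mol the distance left: within the allowance. None of the 148 steps counted is this step.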